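The reaction as drawn is `FC(F)(F)c1ccc([N:6]=[N+:2]=[N-:8])cc1.c1coc([C:1]#[CH:4])c1>>FC(F)(F)c1ccc(-[n:6]2[n:2][n:8][cH:4][c:1]2-c2ccco2)cc1`. The aryl azide `[N-:8]=[N+:2]=[N:6]c1ccc(C(F)(F)F)cc1` meets the terminal alkyne `[CH:4]#[C:1]c1ccco1`. N6 carries the aryl ring with its trifluoromethyl group, and N8 is the free end of the azide. On the alkyne, C4 bears a hydrogen and C1 bears the 2-furyl ring. The bonds N6-C1 and N8-C4 form. The product is a triazole, a ring of five atoms.

The second reaction is `FC(F)(F)c1ccc([N:6]=[N+:2]=[N-:8])cc1.COC(=O)C[C:1]#[CH:4]>>COC(=O)C[c:1]1[n:6](-c2ccc(C(F)(F)F)cc2)[n:2][n:8][cH:4]1`. The azide stays as it was, and one group is changed: the alkyne is now `[CH:4]#[C:1]CC(=O)OC`, with a (methoxycarbonyl)methyl group in place of the 2-furyl ring. The changed group stands directly on C1, a reacting atom. In the new group, a methylene stands between C1 and the ester group.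

The forecaster reasoned that the methylene would insulate the ester group from the triple bond. It thought this alkyne would receive scant conjugative help at the transition state. The forecaster expected the directly attached furyl ring to narrow both orbital gaps with the azide. The forecaster reasoned that the ring should also spread the charge building on C1. The forecaster concluded that the 2-furyl member would have the lower barrier; it also guessed the size of the gap.

The level is ωB97M-V/def2-TZVP//B3LYP-D3(BJ)/def2-SVP in the gas phase, the energies are given in electronic energy and a barrier is counted from the complex of the two partners, unless something else is named. The blind forecast that the 2-furyl member would have the lower barrier does not hold: the barrier in electronic energy above the complex of the two partners at ωB97M-V/def2-TZVP//B3LYP-D3(BJ)/def2-SVP in the gas phase for the (methoxycarbonyl)methyl member, 24.7 kcal/mol, is lower than that for the 2-furyl member, 25.9 kcal/mol. Concerning the margin, the blind forecast of 2.5 kcal/mol for the gap by which the 2-furyl member would lie below the other, both barriers taken in electronic energy above the complex of the two partners at ωB97M-V/def2-TZVP//B3LYP-D3(BJ)/def2-SVP in the gas phase, came out 3.7 kcal/mol too large. From one member to the other, the barrier in electronic energy above the complex of the two partners at ωB97M-V/def2-TZVP//B3LYP-D3(BJ)/def2-SVP in the gas phase of the 2-furyl member lies 1.2 kcal/mol above that of the (methoxycarbonyl)methyl member.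

What do the two transition states show? The bond orders are of Wiberg's kind, in the IAO basis and the charges are IAO charges, at B3LYP-D3(BJ)/def2-SVP. The changed group stands on C1, one end of the new bond N6-C1. The other new bond to ask about is N8-C4. The two members are about the same in the share of its change in bond order that N6-C1 has made, the share of its change in bond order that N8-C4 has made, the charge on N6, the charge on N8 and the charge on C1, all at the transition state. The transition state is early in both members.

One reacting atom remains to compare: C4, the carbon that bears the hydrogen. The charge on C4 at the transition state of the 2-furyl member, -0.18 e, is more positive than that at the transition state of the (methoxycarbonyl)methyl member, -0.21 e.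

The path ends at the two triazoles. The 2-furyl member, ending at `FC(F)(F)c1ccc(-n2nncc2-c2ccco2)cc1`, has a reaction energy for the 2-furyl member of -63.4 kcal/mol in electronic energy between the minima at the two ends of the path at ωB97M-V/def2-TZVP//B3LYP-D3(BJ)/def2-SVP in the gas phase. The (methoxycarbonyl)methyl member, ending at `COC(=O)Cc1cnnn1-c1ccc(C(F)(F)F)cc1`, has a reaction energy for the (methoxycarbonyl)methyl member of -64.4 kcal/mol in electronic energy between the minima at the two ends of the path at ωB97M-V/def2-TZVP//B3LYP-D3(BJ)/def2-SVP in the gas phase.

The method used for the geometries gives a second pair of barriers. The 2-furyl member has a barrier of 21.9 kcal/mol in electronic energy above the complex of the two partners at B3LYP-D3(BJ)/def2-SVP in the gas phase for the 2-furyl member. The (methoxycarbonyl)methyl member has a barrier of 20.2 kcal/mol in electronic energy above the complex of the two partners at B3LYP-D3(BJ)/def2-SVP in the gas phase for the (methoxycarbonyl)methyl member.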